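How far does the barrier of this step differ when the same saddle point is treated at other levels of theory?

Let us begin with the drawing and take our time over it: `CC(=O)O[c:4]1nc[cH:1][n:7][n:2]1.c1cncc([C:5]#[CH:6])c1>>CC(=O)O[c:4]1nc[cH:1][c:5](-c2cccnc2)[cH:6]1.[N:7]#[N:2]`. The left-hand molecule is a six-membered ring with three nitrogen atoms. C4 carries the acetoxy group through its oxygen and sits between N2 and the third ring nitrogen. C1 carries a hydrogen and is bonded to N7, and N2 and N7 are neighbours in the ring. The partner is a terminal alkyne: C5 bears a pyridine ring and C6 bears a hydrogen.

Now read across the arrow. In the product C4 is bonded to C6 and C1 is bonded to C5, so a new six-membered ring stands there with one nitrogen atom. The bonds C4-C6 and C1-C5 form, the bonds C4-N2 and N7-C1 break, and N2 and N7 leave as dinitrogen. The acetoxy group stays on C4 and the pyridine ring stays on C5.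

The saddle point and the minima on both sides were optimised at B3LYP-D3(BJ)/def2-SVP, and every other level here is a single point on those geometries. The step drawn here, read from left to right, is a Diels-Alder reaction of a triazine or pyridazine with an alkyne in which dinitrogen leaves in the same kinetic step. From the saddle point the path followed at this level leads down to the aromatic ring and dinitrogen and passes the bicyclic adduct's geometry without stopping at a minimum.

That leaves the energies open. How high is the barrier? What does each other level give for these same structures? How far does each value lie from the one at the geometry's own level?

For the bookkeeping, here the level is B3LYP-D3(BJ)/def2-SVP in the gas phase, energies are told in electronic energy and a barrier is measured from the separated molecules, save where something else is named. The step has a 20.5 kcal/mol barrier above the separated molecules, in electronic energy at B3LYP-D3(BJ)/def2-SVP in the gas phase. On the same structures, the calculation yields a 28.6 kcal/mol barrier above the separated molecules, in electronic energy at B3LYP/6-31G(d)//B3LYP-D3(BJ)/def2-SVP in the gas phase. The same saddle point carries a 20.1 kcal/mol barrier above the separated molecules, in electronic energy at PBE0-D3(BJ)/def2-TZVP//B3LYP-D3(BJ)/def2-SVP in the gas phase. Then comes a 24.2 kcal/mol barrier above the separated molecules, in electronic energy at ωB97X-D/def2-SVP//B3LYP-D3(BJ)/def2-SVP in the gas phase.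

What about the two ends of the step? Here the starting point is a reaction energy that comes to -99.4 kcal/mol between the separate, relaxed molecules of the two sides, in electronic energy at B3LYP-D3(BJ)/def2-SVP in the gas phase. Next stands a reaction energy that comes to -96.0 kcal/mol between the separate, relaxed molecules of the two sides, in electronic energy at B3LYP/6-31G(d)//B3LYP-D3(BJ)/def2-SVP in the gas phase. The third entry is a reaction energy that comes to -99.6 kcal/mol between the separate, relaxed molecules of the two sides, in electronic energy at PBE0-D3(BJ)/def2-TZVP//B3LYP-D3(BJ)/def2-SVP in the gas phase. The fourth is a reaction energy that comes to -101.4 kcal/mol between the separate, relaxed molecules of the two sides, in electronic energy at ωB97X-D/def2-SVP//B3LYP-D3(BJ)/def2-SVP in the gas phase.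

Now back to the barriers, and to the distance of each from the geometry's own level. Taking the levels in the same order, from B3LYP-D3(BJ)/def2-SVP to B3LYP/6-31G(d)//B3LYP-D3(BJ)/def2-SVP the barrier, counted from the separated molecules, rises by 8.1 kcal/mol; both barriers are in electronic energy in the gas phase. Next, from B3LYP-D3(BJ)/def2-SVP to PBE0-D3(BJ)/def2-TZVP//B3LYP-D3(BJ)/def2-SVP the barrier, counted from the separated molecules, moves by 0.4 kcal/mol: the two values count as about the same; both barriers are in electronic energy in the gas phase. Finally, from B3LYP-D3(BJ)/def2-SVP to ωB97X-D/def2-SVP//B3LYP-D3(BJ)/def2-SVP the barrier, counted from the separated molecules, rises by 3.7 kcal/mol; both barriers are in electronic energy in the gas phase.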